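The drawn reaction, `COC/[CH:5]=[CH:4]\[O:3][CH2:1][CH:8]=[CH2:9]>>COC[C@H:5]([CH2:9][CH:8]=[CH2:1])[CH:4]=[O:3]`, starts from an ether whose oxygen O3 bears two different carbon chains. On one side O3 is joined to C1, the methylene carbon of an allyl group: C1 is bonded to C8, and C8 carries a double bond to the terminal methylene carbon C9. No substituent stands on any of these three carbons. On the other side O3 is joined to C4, a vinyl carbon that bears one hydrogen and a double bond to C5. C5 bears one hydrogen and a methoxymethyl group, and the drawing places that group and O3 on the same side of the C5-C4 double bond. The methoxy oxygen and its methyl group stay outside the reacting atoms, and no bond changes there.

C5 and C9 are the two ends of the chain C5, C4, O3, C1, C8, C9, and the product has a new bond between them: C5-C9 forms. O3-C1 breaks, so the allyl unit leaves the oxygen and stands on C5, joined through C9. Both sides of the reaction hold the same atoms, and the product is an isomer of the ether. The other four bonds of the chain change as well. At the oxygen end, C4-O3 rises to a double bond, which turns C4 and O3 into an aldehyde group, and C5-C4 drops to a single bond. At the allyl end, C1-C8 rises to a double bond and C8-C9 drops to a single bond, so the terminal alkene of the product ends at C1, the carbon that was bonded to oxygen. In the product C5 bears four different groups: hydrogen, the methoxymethyl group, the aldehyde carbon C4 and the allyl chain through C9. It is drawn with a defined configuration. At the saddle point, C1, O3, C4, C5, C9 and C8 form a ring of six atoms, in the shape of a chair. How high does this saddle point lie?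

No structure was relaxed in a solvent: each number there rests on single points at the gas-phase geometries and is set against the gas phase; energies are electronic, at B3LYP-D3(BJ)/def2-SVP, the barrier counted from the minimum at the reactant end of the path; 0.5 kcal/mol or less counts as about the same. The calculation gives this step a barrier of 25.7 kcal/mol in the gas phase. In acetonitrile the conductor-like model lowers the barrier by 0.8 kcal/mol and SMD lowers it by 0.6 kcal/mol. In toluene the conductor-like model lowers the barrier by 0.4 kcal/mol and SMD lowers it by 0.4 kcal/mol: both count as about the same as in the gas phase. In the conductor-like model the barrier comes out about the same in acetonitrile and in toluene: 0.4 kcal/mol apart. By charge is meant the IAO charge. The labelled atoms are C1, O3, C4, C5, C8 and C9, and at them C5-C9 forms, O3-C1 breaks, C4-O3 and C1-C8 rise to double bonds, and C5-C4 and C8-C9 drop to single bonds. The labelled atoms bear 0.15 e more charge, whatever its sign, at the transition state than at the reactant end of the path. Take 100 steps computed alike whose labelled atoms bear over 0.10 e more charge, signs aside, at the transition state: acetonitrile in the conductor-like model lowers the barrier in 64 of them, leaves it about the same in 20 and raises it in 16; this step is among the 64 with the lower barrier; in SMD acetonitrile lowers this step's barrier.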